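What does the step `O=C1CC[N+:1](=[CH2:4])[N-:5]1.COB(OC)[CH:7]=[CH2:8]>>COB(OC)[C@H:7]1[N:5]2C(=O)CC[N:1]2[CH2:4][CH2:8]1` make of its two molecules, and which bonds change on the way from the left side to the right? The step drawn here, read from left to right, is a 1,3-dipolar cycloaddition of an azomethine imine to an alkene. In the azomethine imine `O=C1CC[N+:1](=[CH2:4])[N-:5]1`, a carbonyl group sits next to N5, which carries the formal negative charge. N1 carries the formal positive charge and is double-bonded to C4, a methylene carbon outside the ring. N1 and N5 are neighbours in a five-membered ring, whose other three members are the carbonyl carbon and two methylene carbons. In the alkene `COB(OC)[CH:7]=[CH2:8]`, the dimethoxyboryl group sits on C7, and C8 is the methylene end of the double bond. The right side holds one molecule, `COB(OC)[C@H:7]1[N:5]2C(=O)CC[N:1]2[CH2:4][CH2:8]1`, with two five-membered rings that share the bond between the two nitrogens. Two bonds form. The new bond C4-C8 joins the methylene carbon of the azomethine imine to the methylene end of the alkene. The new bond N5-C7 joins the negatively charged nitrogen to the carbon that bears boron. C4-N1 drops to a single bond, and C8-C7 drops to a single bond. The formal charges on N1 and N5 are gone on the product side, where the product is neutral. C7 is a stereocentre in the product, with one configuration drawn. The two reaction energies told here are taken between the separate, relaxed molecules of the two sides, as the product side's energy less the reactant side's; a single level serves throughout, B3LYP-D3(BJ)/def2-SVP in the gas phase, for geometries and harmonic frequencies too; throughout this class two molecules become one. The electronic reaction energy of this step, -44.8 kcal/mol, becomes -39.7 kcal/mol with zero-point energy: the correction amounts to +5.1 kcal/mol. Every vibration keeps some energy even at absolute zero, its zero-point energy; where two molecules join, part of their translation and rotation turns into new vibrations, which add to the product side's zero-point energy. Taking every class together, over 22,029 computed steps in which two molecules become one, none larger than 28 non-hydrogen atoms, the correction has a median of +4.5 kcal/mol, and four in five lie between +3.4 kcal/mol and +5.6 kcal/mol; for a similar step of a class not counted here: add 4.5 kcal/mol to its electronic reaction energy; margin 1.1 kcal/mol. That count is mostly of cycloadditions, though, and a whole class of any kind can lie outside its margin. +4.7 kcal/mol is the median correction of 238 counted steps of this one class; four in five of them lie from +4.3 kcal/mol to +5.1 kcal/mol; the step told here stands at the upper end of that range. With the class known, add 4.7 kcal/mol to a further step's electronic reaction energy to get the one with zero-point energy, with a margin of 0.4 kcal/mol, as far as that range reaches from the median; such a margin covers the correction alone and says nothing of how accurate either reaction energy is. The coarser rule, worked on this step, gives -40.3 kcal/mol where the calculation has -39.7 kcal/mol: 0.6 kcal/mol apart, inside the coarser rule's margin of 1.1 kcal/mol. With the class known, -44.8 kcal/mol plus 4.7 kcal/mol comes to -40.1 kcal/mol, which leaves 0.4 kcal/mol to the computed -39.7 kcal/mol, inside the class's margin of 0.4 kcal/mol; the nearer estimate is the class's.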